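How can one and the same saddle point have several different barriers? That is a good question, and the way in is to look at the molecule before any energy. Here is the step as drawn: `COC(=O)c1ccc([C:6]2=[C:1](Cl)[C:8](=[O:3])[C:2](=[O:10])[O:9]2)cc1>>COC(=O)c1ccc([C:6]([C:1](Cl)=[C:8]=[O:3])=[O:9])cc1.[C-:2]#[O+:10]`. The reactant holds a five-membered ring with one oxygen in it. C6 carries the benzene ring with its methyl ester group and is bonded to O9. C1 carries the chlorine. C8 bears O3, while C2 bears O10 and is bonded to both C8 and O9. The bonds O9-C2 and C2-C8 break, and C2 leaves with O10 as carbon monoxide. On the side of the products, O9-C6 rises to a double bond, C8-C1 rises to a double bond, C2-O10 rises to a triple bond, and C1-C6 drops to a single bond. As drawn, from left to right, this step is a loss of carbon monoxide from a furan-2,3-dione to an alpha-oxoketene.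

What does it cost to reach the saddle point of this step? Once a figure stands, how far does it move when we change what we count, or the method we count it with? Let us take these questions one at a time.

We need a common footing: what follows is electronic energy at ωB97M-V/def2-TZVP on geometries from B3LYP-D3(BJ)/def2-SVP in the gas phase wherever nothing else is named, with each barrier counted from the reactant at its lowest located minimum. On that footing the step faces a barrier of 32.7 kcal/mol in electronic energy above the reactant at its lowest located minimum at ωB97M-V/def2-TZVP//B3LYP-D3(BJ)/def2-SVP in the gas phase.

Now let us walk through the kinds of energy, beginning from that bare electronic figure. Each of the numbers below belongs to the same saddle point. Adding the zero point, the step shows a barrier of 29.7 kcal/mol in electronic energy with zero-point energy above the reactant at its lowest located minimum at ωB97M-V/def2-TZVP//B3LYP-D3(BJ)/def2-SVP in the gas phase. Enthalpy is the next kind, and here we have a barrier of 30.5 kcal/mol in enthalpy above the reactant at its lowest located minimum at ωB97M-V/def2-TZVP//B3LYP-D3(BJ)/def2-SVP in the gas phase. Then free energy enters, with a barrier of 28.4 kcal/mol in free energy (harmonic, 1 atm) above the reactant at its lowest located minimum at ωB97M-V/def2-TZVP//B3LYP-D3(BJ)/def2-SVP in the gas phase. The low modes can be treated another way, which leaves us with a barrier of 28.8 kcal/mol in free energy (low modes after Grimme, 1 atm) above the reactant at its lowest located minimum at ωB97M-V/def2-TZVP//B3LYP-D3(BJ)/def2-SVP in the gas phase. The standard state of a free energy is the reference to which every species is referred, and for a dissolved species that reference is a fixed concentration. Written for such a concentration, the calculation has a barrier of 28.4 kcal/mol in free energy (harmonic, 1 M) above the reactant at its lowest located minimum at ωB97M-V/def2-TZVP//B3LYP-D3(BJ)/def2-SVP in the gas phase. The companion figure for the low-mode treatment is a barrier of 28.8 kcal/mol in free energy (low modes after Grimme, 1 M) above the reactant at its lowest located minimum at ωB97M-V/def2-TZVP//B3LYP-D3(BJ)/def2-SVP in the gas phase.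

Next, hold the geometries fixed and swap the method used for the energies. With the saddle point and the minima on both sides kept as optimised at B3LYP-D3(BJ)/def2-SVP, the barrier in electronic energy above the reactant at its lowest located minimum in the gas phase comes to 35.1 kcal/mol at B3LYP-D3(BJ)/def2-SVP, 34.4 kcal/mol at B3LYP/6-31G(d), 39.0 kcal/mol at ωB97X-D/def2-SVP and 32.7 kcal/mol at ωB97M-V/def2-TZVP. Set against the geometry's own method, in electronic energy in the gas phase, the change from B3LYP-D3(BJ)/def2-SVP to B3LYP/6-31G(d)//B3LYP-D3(BJ)/def2-SVP moves the barrier, counted from the reactant at its lowest located minimum, by 0.7 kcal/mol, which counts as about the same. Beside that, in electronic energy in the gas phase, the change from B3LYP-D3(BJ)/def2-SVP to ωB97X-D/def2-SVP//B3LYP-D3(BJ)/def2-SVP raises the barrier, counted from the reactant at its lowest located minimum, by 3.9 kcal/mol.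

Finally, we can look at where the step leads. The step has a reaction energy in electronic energy between the minima at the two ends of the path at B3LYP-D3(BJ)/def2-SVP in the gas phase that comes to 25.8 kcal/mol. The step also has a reaction energy in electronic energy between the minima at the two ends of the path at ωB97M-V/def2-TZVP//B3LYP-D3(BJ)/def2-SVP in the gas phase that comes to 18.1 kcal/mol.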